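Bonds to make and break, read off `Cl[C:6]([CH:3]=[C:5]=[O:1])=[O:9].COc1ccccc1[C:8](C)=[O:2]>>COc1ccccc1[C@@:8]1(C)[O:9][C:6](Cl)=[CH:3][C:5](=[O:1])[O:2]1`: O9-C8 and C5-O2 form, and every other change is a change of order between atoms that stay joined. The step drawn here, read from left to right, is a [4+2] cycloaddition of an alpha-oxoketene with a carbonyl compound to a 1,3-dioxin-4-one.

One molecule, `[O:1]=[C:5]=[CH:3][C:6](=[O:9])Cl`, is a chain of three carbons. C6 at one end is an acid chloride carbon: it carries chlorine and a double bond to O9. A single bond joins C6 to C3, the middle carbon, which carries one hydrogen. C3 is doubly bonded to C5, and C5 is doubly bonded to O1: that end of the chain is the ketene. The other molecule, `COc1ccccc1[C:8](C)=[O:2]`, is an aryl methyl ketone. Its carbonyl carbon C8 carries a methyl group and a benzene ring, and its double bond goes to O2. That benzene ring has a methoxy group on the carbon next to the one bonded to C8.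

O9 bonds to C8, and C5 bonds to O2. Along the chain, O9-C6 drops to a single bond, C6-C3 rises to a double bond and C3-C5 drops to a single bond. In the ketone, C8-O2 drops to a single bond. O1 is drawn doubly bonded to C5 on both sides of the arrow.

New in `COc1ccccc1[C@:8]1(C)[O:2][C:5](=[O:1])[CH:3]=[C:6](Cl)[O:9]1` is a six-membered ring of O9, C6, C3, C5, O2 and C8. C8 is now a stereocentre, drawn with one configuration, and carries the methyl group, the aryl group, O9 and O2. C6 carries chlorine, O9 and the ring double bond to C3, and C5 is an ester carbon bearing O1 and O2.

The geometries come from B3LYP-D3(BJ)/def2-SVP; the barriers, electronic energies in the gas phase, count from the complex of the two partners. The two molecules first bind to a complex that lies 1.2 kcal/mol below them at B3LYP/def2-SVP; from the separated molecules the saddle point stands at 6.4 kcal/mol: the barriers here count from the complex, where the climb starts. The depth of the complex is no sharp number here: in a double-zeta basis close partners borrow each other's basis functions, and that lowers both the complex and the transition state by a few kcal/mol against the separated molecules. At B3LYP/def2-SVP this step's barrier is 7.6 kcal/mol, at B3LYP-D3(BJ)/def2-SVP 8.0 kcal/mol: a move by +0.4 kcal/mol. For that change the class's median is -0.7 kcal/mol over 248 steps computed alike; eight of ten lie between -1.7 kcal/mol and +1.4 kcal/mol; this step lies inside that span. The barrier at B3LYP/def2-SVP with the class's median added came within 2.1 kcal/mol of the barrier at B3LYP-D3(BJ)/def2-SVP in eight of ten or more of these steps: allow for as much on a next step of the class. For this step the sum is 6.9 kcal/mol and the barrier at B3LYP-D3(BJ)/def2-SVP 8.0 kcal/mol: 1.1 kcal/mol apart, within the allowance; without the median added the miss is 0.4 kcal/mol; this step is itself among the 248 steps counted.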